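Note to self, start with the drawing and the groups around the reacting atoms: `C[Si](C)(C)C[CH2:1][CH2:5][O:7][C:8](C)=[O:9]>>C[C:8]([OH:9])=[O:7].C[Si](C)(C)C[CH:1]=[CH2:5]`. As drawn, from left to right, this step is an ester pyrolysis (syn elimination of an acid from a carboxylic or carbonic ester).

The one reactant, `C[C:8](=[O:9])[O:7][CH2:5][CH2:1]C[Si](C)(C)C`, is an acetate ester of a straight three-carbon chain that carries a trimethylsilyl group at its far end. It is open-chain and neutral as drawn. C5 is a methylene carbon with the ester oxygen O7 on it. Its neighbour C1 is also a methylene carbon, and H1 is one of its two hydrogens. C1 bears a trimethylsilylmethyl group, so a single methylene carbon separates the silicon from C1. The silicon is not a reacting atom, and neither are its three methyl groups. On the acid side of the ester, C8 is the carbonyl carbon. It bears a methyl group, the single-bonded O7 and the double-bonded O9.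

Now the bonds. One bond forms, H1-O9. Two bonds break, H1-C1 and C5-O7. C1-C5 rises to a double bond, O7-C8 rises to a double bond, and C8-O9 drops to a single bond. At the saddle point, the reacting atoms H1, C1, C5, O7, C8 and O9 form a ring of six atoms.

One molecule gives two. In acetic acid, `C[C:8](=[O:7])[OH:9]`, O9 now bears the former H1 and O7 is the carbonyl oxygen. In allyltrimethylsilane, `[CH2:5]=[CH:1]C[Si](C)(C)C`, C5 is now a terminal methylene end, and C1 bears one hydrogen and the trimethylsilylmethyl group.

The geometries come from B3LYP-D3(BJ)/def2-SVP; the barriers, electronic energies in the gas phase, count from the reactant at its lowest located minimum. From M06-2X/def2-TZVP to ωB97M-V/def2-TZVP this step's barrier goes from 54.9 kcal/mol to 52.5 kcal/mol: by -2.4 kcal/mol. Its class, 151 steps computed alike, has a median of -2.5 kcal/mol for that change, with eight of ten from -2.8 kcal/mol to -1.5 kcal/mol: this step lies inside that span. For a next step of this class computed alike: add the class's median to the barrier at M06-2X/def2-TZVP and allow for 1.0 kcal/mol: in eight of ten or more of these steps the sum lay that near the barrier at ωB97M-V/def2-TZVP. This step's own sum, 52.4 kcal/mol, misses its barrier at ωB97M-V/def2-TZVP by 0.1 kcal/mol: within the allowance; with nothing added the two barriers lie 2.4 kcal/mol apart; this step is one of the 151 steps counted.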